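`FC(F)(F)c1ccc(/[CH:2]=[CH:4]\[CH2:3][N:9]=[N+:6]=[N-:1])cc1>>FC(F)(F)c1ccc([C@@H:2]([N:1]=[N+:6]=[N-:9])[CH:4]=[CH2:3])cc1`

`CC(C)(C)/[CH:2]=[CH:4]\[CH2:3][N:9]=[N+:6]=[N-:1]>>CC(C)(C)[C@H:2]([CH:4]=[CH2:3])[N:1]=[N+:6]=[N-:9]`

Each of the two reactions drawn here, read from left to right, is a [3,3]-sigmatropic shift of an allylic azide (Winstein rearrangement).

The 4-(trifluoromethyl)phenyl member and the tert-butyl member share one reacting skeleton: a chain of three carbon atoms, C3, C4 and C2, with a double bond between C4 and C2 and a methylene carbon at C3. C3 carries the azide unit through N9, and the unit runs from N9 over the central atom N6 to the terminal atom N1. In both reactions the same bonds change: a new bond N1-C2 forms, and N9-C3 breaks. C3-C4 rises to a double bond, and C4-C2 drops to a single bond. The azide unit therefore ends up attached to C2 through N1, with N9 as its terminal atom. The one group that differs stands directly on C2, an atom that gains a bond in the reaction. In the 4-(trifluoromethyl)phenyl member it is a benzene ring joined to C2 through one ring carbon, with a trifluoromethyl group para to that link. In the tert-butyl member it is a quaternary carbon bearing three methyl groups. In each product C2 holds a hydrogen, the group, N1 and C4, and is a stereocentre as drawn. The carbon chain of each product ends in a terminal alkene, with C3 as its methylene end.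

The energies at both levels rest on the geometries optimised at B3LYP-D3(BJ)/def2-SVP; the barriers are given in electronic energy, in the gas phase; gaps of 1.0 kcal/mol or less are left uncalled; the zero of both barriers is the reactant at its lowest located minimum. For the 4-(trifluoromethyl)phenyl member the barrier at M06-2X/def2-TZVP is 29.4 kcal/mol, for the tert-butyl member it is 27.0 kcal/mol; the gap is 2.4 kcal/mol, and the lower barrier is the tert-butyl member's. At ωB97M-V/def2-TZVP, the 4-(trifluoromethyl)phenyl member has a barrier of 28.4 kcal/mol and the tert-butyl member one of 26.4 kcal/mol, a gap of 2.0 kcal/mol with the tert-butyl member as the lower. From M06-2X/def2-TZVP to ωB97M-V/def2-TZVP the 4-(trifluoromethyl)phenyl member's barrier moves by -1.0 kcal/mol and the tert-butyl member's by -0.6 kcal/mol; the gap, the tert-butyl member's barrier less the 4-(trifluoromethyl)phenyl member's, goes from -2.4 kcal/mol to -2.0 kcal/mol: a move of 0.4 kcal/mol. For the 107 pairs counted in this class, which 83 reactions make up, a single barrier moves by a median of 0.9 kcal/mol, the gap of a pair by a median of 0.3 kcal/mol, signs left aside; eight of ten gaps stay within 0.4 kcal/mol; the order that is called at M06-2X/def2-TZVP, in 89 pairs, stands at ωB97M-V/def2-TZVP in 89, is turned round in none and is too close to call in none; the count takes in this pair too. With a further pair of the class in view, carry the gap over from M06-2X/def2-TZVP to ωB97M-V/def2-TZVP unchanged and allow 0.4 kcal/mol, which covers eight cases of ten; the barriers themselves move at least twice as far: 0.9 kcal/mol in the median against 0.3 kcal/mol; these numbers leave aside how near either level comes to the truth. The gap of this pair moves by 0.4 kcal/mol, which lies within the 0.4 kcal/mol that covers eight cases of ten; the pair's order holds: the tert-butyl member has the lower barrier at M06-2X/def2-TZVP and at ωB97M-V/def2-TZVP.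

How often such an estimate holds was counted on some computed cases of the class; for further cases it may hold less often.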